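`CCC/[CH:8]=[CH:2]\[CH2:6][O:4][C:3]#[N:5]>>CCC[C@H:8]([CH:2]=[CH2:6])[N:5]=[C:3]=[O:4]`

`CC(C)O/[CH:8]=[CH:2]\[CH2:6][O:4][C:3]#[N:5]>>CC(C)O[C@@H:8]([CH:2]=[CH2:6])[N:5]=[C:3]=[O:4]`

The two reactions drawn here belong to one class: read from left to right, each is a [3,3]-sigmatropic rearrangement of an allylic cyanate or thiocyanate to an isocyanate or isothiocyanate.

Only one thing differs between these two: the propyl member has a propyl group on C8, and the isopropoxy member has an isopropoxy group there, attached through its oxygen. Everything else in the drawing is shared. Each reactant is an allylic cyanate. C6 is a methylene carbon bonded to O4, O4 is bonded to C3, and C3 carries N5 through a triple bond. On its other side C6 is bonded to C2, and C2 is double-bonded to C8, which also holds the varied group and one hydrogen. In both reactions N5-C8 forms and O4-C6 breaks. The rest of the chain reorganises as the drawing demands: C2-C8 drops to a single bond, C6-C2 rises to a double bond, N5-C3 drops to a double bond, and C3-O4 rises to a double bond. Note the position: the varied group stands directly on C8, an atom that gains a bond, and it stays there. Each product is an allylic isocyanate. C3 is double-bonded to both N5 and O4, and C8 bears N5, one hydrogen, the varied group and a vinyl group made of C2 and C6. C8 is a stereocentre in each product as drawn.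

Both members' barriers are counted from the reactant at its lowest located minimum; the barriers are given in electronic energy, all of them at B3LYP-D3(BJ)/def2-SVP; which barrier is the lower is said only for gaps over 1.0 kcal/mol; each structure is the one optimised in the gas phase, with the solvent model added by a single-point calculation.

In the gas phase the barrier is 15.1 kcal/mol for the propyl member and 9.3 kcal/mol for the isopropoxy member; the isopropoxy member's is the lower by 5.8 kcal/mol.

For the propyl member the barrier in a conductor-like polarizable continuum model of toluene is 14.0 kcal/mol, for the isopropoxy member it is 7.5 kcal/mol: the two lie 6.5 kcal/mol apart, and the isopropoxy member has the lower barrier.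

With the change of medium the propyl member's barrier moves by -1.1 kcal/mol and the isopropoxy member's by -1.8 kcal/mol; taken as the isopropoxy member's barrier less the propyl member's, the gap is -5.8 kcal/mol in the gas phase and -6.5 kcal/mol in the conductor-like model of toluene, a move of 0.7 kcal/mol.

For the 206 pairs counted in this class, which 148 reactions make up, the sizes of the moves have these medians: 0.6 kcal/mol for a barrier, 0.4 kcal/mol for a gap; for eight of ten gaps the move is 1.1 kcal/mol or less; the order that is called in the gas phase, in 141 pairs, stands in the conductor-like model of toluene in 137, is turned round in none and is too close to call in 4; this pair is one of those counted.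

If a further pair of this class is in question, the gap in the gas phase stands for the gap in the conductor-like model of toluene, give or take 1.1 kcal/mol in eight cases of ten; against a gap's 0.4 kcal/mol, a barrier's own median move is 0.6 kcal/mol: more, but not twice as much; the 1.1 kcal/mol comes from the spread of the gaps' moves and says nothing of the error of the continuum model.

This pair's own move of the gap, 0.7 kcal/mol, lies within the 1.1 kcal/mol that covers eight cases of ten; the isopropoxy member has the lower barrier in the gas phase and in the conductor-like model of toluene alike: the order holds.

How often such an estimate holds was counted on some computed cases of the class; for further cases it may hold less often.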